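Exam question: for the step `CC[C:9]1=[CH:1][CH:3]=[CH:6][CH2:8][S:10](=O)(=O)[CH2:7]1>>CC[C:9](/[CH:1]=[CH:3]\[CH:6]=[CH2:8])=[CH2:7].O=[S:10]=O`, how high is the barrier, how long are the two breaking bonds at the transition state, and where on the path does that transition state lie?

The forecaster saw only the structures and the bonds that change; it saw no number of the calculation. The structures themselves say this much. The reactant has a seven-membered ring made of S10, C8, C6, C3, C1, C9 and C7. Double bonds join C9 to C1 and C3 to C6, an ethyl group sits on C9, and S10 carries two oxygens. The step drawn here, read from left to right, is a cheletropic loss of sulfur dioxide from a 2,7-dihydrothiepine 1,1-dioxide to a hexa-1,3,5-triene whose middle double bond is cis along the chain. C8-S10 and C7-S10 break, and the sulfur leaves with its two oxygens. C1-C9 and C6-C3 drop to single bonds, while C8-C6, C3-C1 and C9-C7 rise to double bonds. In the product, C7 and C8 are the methylene ends of the chain and C9 still bears the ethyl group.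

The forecaster judged that breaking two bonds to a sulfone sulfur would cost real energy. It reasoned that the ring would also have to reach a geometry in which both carbon ends overlap with the departing sulfur. Its estimate of the barrier came from these two costs. The forecaster reasoned that the ethyl group on C9 would stabilise developing allylic character on the C7 side, but was probably mistaken, since C9 is the middle carbon of that allyl unit, where an alkyl group helps little. It concluded that C7-S10 should run ahead of C8-S10. At the transition state C7-S10 was expected to be the longer of the two, with both bonds clearly stretched. The forecaster expected the release of sulfur dioxide and the gain of triene conjugation to make the step clearly downhill. In the forecaster's view such a step should have a central transition state.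

Energy comes first. What follows is free energy (low modes after Grimme, 1 M) at ωB97M-V/def2-TZVP on geometries from B3LYP-D3(BJ)/def2-SVP in the gas phase wherever nothing else is named, with each barrier counted from the minimum at the reactant end of the path. The calculation gives a barrier in free energy (low modes after Grimme, 1 M) above the minimum at the reactant end of the path at ωB97M-V/def2-TZVP//B3LYP-D3(BJ)/def2-SVP in the gas phase that comes to 33.7 kcal/mol. The blind forecast of 29.0 kcal/mol for the barrier in free energy (low modes after Grimme, 1 M) above the minimum at the reactant end of the path at ωB97M-V/def2-TZVP//B3LYP-D3(BJ)/def2-SVP in the gas phase came out 4.7 kcal/mol too low.

Next come the two breaking bonds. The optimised reactant has C8-S10 measuring 1.84 Å at the reactant end of the path and C7-S10 measuring 1.84 Å. The saddle point has C8-S10 measuring 2.51 Å at the transition state. The forecast of 2.28 Å for C8-S10 came out 0.23 Å too short. On the side of C9, the computed structure has C7-S10 measuring 2.22 Å. The forecast of 2.45 Å for C7-S10 came out 0.23 Å too long. The guess that C7-S10 would run ahead does not hold: C8-S10 is the longer of the two.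

That leaves the position of the saddle point. The path has a single stage. Charges are IAO charges and bond orders are Wiberg bond orders in the IAO basis, at B3LYP-D3(BJ)/def2-SVP. The sulfur atom runs from S10 with a charge of 1.91 e at the reactant end of the path to S10 with a charge of 1.47 e at the transition state. One of its carbon partners runs from C8 with a charge of -0.44 e at the reactant end of the path to C8 with a charge of -0.30 e at the transition state, and the other from C7 with a charge of -0.44 e at the reactant end of the path to C7 with a charge of -0.35 e at the transition state. Within the carbon chain, the three bonds that end up double stand at a bond order of 1.58 for C8-C6, a bond order of 1.52 for C3-C1 and a bond order of 1.41 for C9-C7. The two that end up single stand at a bond order of 1.31 for C6-C3 and a bond order of 1.32 for C1-C9. The bonds to sulfur have a bond order of 0.20 for C8-S10 and a bond order of 0.36 for C7-S10. C8-S10 has covered 72% of the way to its product bond order, and C7-S10 has covered 56% of the way to its product bond order. The pair shows a synchronicity of 0.88 at the transition state. The two breaking bonds have made 64% of their change in bond order on average at the transition state. As for the place of the saddle point along the path, the blind forecast that the transition state would be central does not hold: the saddle point is late.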